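How far does a change at the opposite end of a benzene ring reach into the cycloaddition of an aryl nitrile sulfide with propene? The methoxymethyl member joins `COCc1ccc(C#[N+][S-])cc1` to `C=CC`, and the trifluoroacetyl member joins `O=C(c1ccc(C#[N+][S-])cc1)C(F)(F)F` to the same alkene. With labels on the reacting atoms, the step of the methoxymethyl member is `COCc1ccc([C:9]#[N+:7][S-:8])cc1.C[CH:2]=[CH2:3]>>COCc1ccc([C:9]2=[N:7][S:8][C@H:2](C)[CH2:3]2)cc1`, and the trifluoroacetyl member carries the same labels. Each product, `COCc1ccc([C:9]2=[N:7][S:8][C@H:2](C)[CH2:3]2)cc1` and `C[C@H:2]1[CH2:3][C:9](c2ccc(C(=O)C(F)(F)F)cc2)=[N:7][S:8]1`, holds a five-membered ring. Two bonds form in this step, C9-C3 and S8-C2, while C9-N7 drops to a double bond and C3-C2 drops to a single bond. C9 carries the benzene ring, and the varied group stands para to C9 on that ring. The group sits on no atom that gains or loses a bond, and on no atom next to one. Does the barrier respond to a group placed at that distance? Do the new bonds stand at the same stage at the transition state? Does the charge on the reacting atoms differ, and where does the step end?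

For the energies that answer these questions, energies are given in electronic energy at ωB97M-V/def2-TZVP//B3LYP-D3(BJ)/def2-SVP in the gas phase, unless something else is named, and a barrier is counted from the separated molecules. Between the two members, the barrier in electronic energy above the separated molecules at ωB97M-V/def2-TZVP//B3LYP-D3(BJ)/def2-SVP in the gas phase of the trifluoroacetyl member lies 1.1 kcal/mol below that of the methoxymethyl member. The methoxymethyl member has a 9.7 kcal/mol barrier in electronic energy above the separated molecules at ωB97M-V/def2-TZVP//B3LYP-D3(BJ)/def2-SVP in the gas phase for the methoxymethyl member. The trifluoroacetyl member shows an 8.7 kcal/mol barrier in electronic energy above the separated molecules at ωB97M-V/def2-TZVP//B3LYP-D3(BJ)/def2-SVP in the gas phase for the trifluoroacetyl member.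

The next place to look is the transition state of each member. Here by bond order is meant the Wiberg bond order in the IAO basis, by charge the IAO charge, at B3LYP-D3(BJ)/def2-SVP. The path from the group through the ring ends at C9, and C9 is an atom of the new bond C9-C3. How far has C9-C3 come in each member, how far has S8-C2 come at the other end, and how evenly do the two change? What charge sits on C9, on C3 and on C2? In the calculation, the two members are about the same in the mean share of their change in bond order that the two forming bonds have made, the charge on C9, the charge on C3, the charge on C2 and the synchronicity, all at the transition state. As for the position on the path, the transition state is early in both members.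

S8 remains, joined to N7 in both reactants and the partner of C2 in the new bond S8-C2. What charge does it carry at the transition state? The charge on S8 at the transition state of the trifluoroacetyl member, 0.04 e, is more positive than that at the transition state of the methoxymethyl member, 0.01 e.

Where does each step end, once the ring has closed? The reaction energy in electronic energy between the separate, relaxed molecules of the two sides at ωB97M-V/def2-TZVP//B3LYP-D3(BJ)/def2-SVP in the gas phase for the trifluoroacetyl member, -54.8 kcal/mol, is lower than that for the methoxymethyl member, -52.3 kcal/mol.

The two barriers can also be set side by side for the method used to optimise the geometries. The barrier in electronic energy above the separated molecules at B3LYP-D3(BJ)/def2-SVP in the gas phase for the methoxymethyl member, 5.1 kcal/mol, and that for the trifluoroacetyl member, 4.2 kcal/mol, are about the same.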